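Let us put the step on the board, with our eyes on what sits around the reacting atoms: `CC(C)C[N:5](C)C.C#C[CH2:7][Br:4]>>C#C[CH2:7][N+:5](C)(C)CC(C)C.[Br-:4]`. On the left, N5 carries two methyl groups and a branched four-carbon chain, and it has no formal charge. C7 is a methylene carbon with Br4 on one side and a carbon of the terminal triple bond on the other. On the right, N5 bears four carbon groups and a formal positive charge, and Br4 stands alone as an anion. Two bonds change: N5-C7 forms and C7-Br4 breaks.

As drawn, from left to right, this step is a Menshutkin reaction (an amine with an alkyl halide).

Now to our question. How high is the barrier of this one saddle point? Which number do we write down, and how far apart do the candidates stand once we vary the kind of energy and the level?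

What follows is electronic energy at ωB97M-V/def2-TZVP on geometries from B3LYP-D3(BJ)/ma-def2-SVP (with p functions on hydrogen) in a conductor-like polarizable continuum model of acetonitrile wherever nothing else is named, with each barrier counted from the separated molecules; the geometries were optimised in that medium too. Our starting entry is an 11.7 kcal/mol barrier in electronic energy above the separated molecules at ωB97M-V/def2-TZVP//B3LYP-D3(BJ)/ma-def2-SVP (with p functions on hydrogen) in a conductor-like polarizable continuum model of acetonitrile.

Next we walk through the kinds of energy, one at a time. Zero-point energy is the vibrational energy that a molecule retains even in its lowest vibrational state. With it included, the calculation puts down a 12.9 kcal/mol barrier in electronic energy with zero-point energy above the separated molecules at ωB97M-V/def2-TZVP//B3LYP-D3(BJ)/ma-def2-SVP (with p functions on hydrogen) in a conductor-like polarizable continuum model of acetonitrile. Moving on to enthalpy, we write a 13.0 kcal/mol barrier in enthalpy above the separated molecules at ωB97M-V/def2-TZVP//B3LYP-D3(BJ)/ma-def2-SVP (with p functions on hydrogen) in a conductor-like polarizable continuum model of acetonitrile. Free energy is the next entry on the board, and there we find a 24.6 kcal/mol barrier in free energy (harmonic, 1 atm) above the separated molecules at ωB97M-V/def2-TZVP//B3LYP-D3(BJ)/ma-def2-SVP (with p functions on hydrogen) in a conductor-like polarizable continuum model of acetonitrile. What happens with the low modes? Their treatment after Grimme brings a 25.6 kcal/mol barrier in free energy (low modes after Grimme, 1 atm) above the separated molecules at ωB97M-V/def2-TZVP//B3LYP-D3(BJ)/ma-def2-SVP (with p functions on hydrogen) in a conductor-like polarizable continuum model of acetonitrile. And the standard state? The harmonic treatment gives a 22.7 kcal/mol barrier in free energy (harmonic, 1 M) above the separated molecules at ωB97M-V/def2-TZVP//B3LYP-D3(BJ)/ma-def2-SVP (with p functions on hydrogen) in a conductor-like polarizable continuum model of acetonitrile, and the treatment after Grimme gives a 23.7 kcal/mol barrier in free energy (low modes after Grimme, 1 M) above the separated molecules at ωB97M-V/def2-TZVP//B3LYP-D3(BJ)/ma-def2-SVP (with p functions on hydrogen) in a conductor-like polarizable continuum model of acetonitrile.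

Now we keep the geometries where they are. What comes out for this saddle point then? On the geometries optimised at B3LYP-D3(BJ)/ma-def2-SVP (with p functions on hydrogen), the saddle point's and those of the minima on both sides, the barrier in electronic energy above the separated molecules in a conductor-like polarizable continuum model of acetonitrile comes to 3.2 kcal/mol at B3LYP-D3(BJ)/ma-def2-SVP (with p functions on hydrogen), 10.8 kcal/mol at M06-2X/def2-TZVP, 8.4 kcal/mol at PBE0-D3(BJ)/def2-TZVP and 11.7 kcal/mol at ωB97M-V/def2-TZVP.

And where does the step lead? The step has a reaction energy of -28.8 kcal/mol in electronic energy between the minima at the two ends of the path at ωB97M-V/def2-TZVP//B3LYP-D3(BJ)/ma-def2-SVP (with p functions on hydrogen) in a conductor-like polarizable continuum model of acetonitrile. It also has a reaction energy of -28.8 kcal/mol in electronic energy between the minima at the two ends of the path at B3LYP-D3(BJ)/ma-def2-SVP (with p functions on hydrogen) in a conductor-like polarizable continuum model of acetonitrile.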